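Two molecules meet. One, `[CH:7]#[N+:1][CH2-:6]`, is a chain of three heavy atoms: C7 bears one hydrogen and a triple bond to N1, N1 bears a formal positive charge, and C6 is a methylene end with a formal negative charge. The other, `CC(C)(C)[CH:2]=[C:5](C)C`, has a double bond between C2 and C5; C2 carries a tert-butyl group and one hydrogen, and C5 carries two methyl groups.

Each end of the chain can reach each end of the double bond, and there the fork opens. Path 1 is drawn as `[CH:7]#[N+:1][CH2-:6].CC(C)(C)[CH:2]=[C:5](C)C>>CC(C)(C)[C@H:2]1[CH2:6][N:1]=[CH:7][C:5]1(C)C`: C7-C5 forms and C6-C2 forms. Path 2 is drawn as `[CH:7]#[N+:1][CH2-:6].CC(C)(C)[CH:2]=[C:5](C)C>>CC(C)(C)[C@H:2]1[CH:7]=[N:1][CH2:6][C:5]1(C)C`: C7-C2 forms and C6-C5 forms. On both paths the double bond between C2 and C5 drops to a single bond, and the triple bond between C7 and N1 drops to a double bond.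

Each product is a five-membered ring with one nitrogen in it. The two rings hold the same atoms in a different sequence: in `CC(C)(C)[C@H:2]1[CH2:6][N:1]=[CH:7][C:5]1(C)C` the tert-butyl carbon C2 sits beside the methylene carbon C6, and in `CC(C)(C)[C@H:2]1[CH:7]=[N:1][CH2:6][C:5]1(C)C` C2 sits beside C7, a carbon of the ring's carbon-nitrogen double bond.

How long are the new bonds at each transition state, how high is each barrier, and do the two barriers stand apart?

Take path 1, where C7 meets C5 and C6 meets C2. In the optimised saddle structure, C6-C2 at the transition state of path 1, 2.52 Å, is longer than C7-C5, 2.34 Å.

Path 2 pairs the same four atoms the other way. Its saddle structure has its own pair of distances: C7-C2 at the transition state of path 2, 2.47 Å, is longer than C6-C5, 2.39 Å.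

Now the energies. Unless the sentence names something else, read every energy as electronic energy at ωB97M-V/def2-TZVP on geometries from B3LYP-D3(BJ)/def2-SVP in the gas phase and every barrier as measured from the separated molecules. For the two paths, the barrier in electronic energy above the separated molecules at ωB97M-V/def2-TZVP//B3LYP-D3(BJ)/def2-SVP in the gas phase on path 1, 11.9 kcal/mol, and that on path 2, 11.6 kcal/mol, are about the same. Put as a gap, the barrier in electronic energy above the separated molecules at ωB97M-V/def2-TZVP//B3LYP-D3(BJ)/def2-SVP in the gas phase of path 2 and that of path 1 lie 0.3 kcal/mol apart, which counts as about the same.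

Does that gap name a winner? Path 2 and path 1 lie too close to name a winner.

What, then, sets the two transition states apart? By bond order is meant the Wiberg bond order in the IAO basis, at B3LYP-D3(BJ)/def2-SVP. On that measure, the two paths are about the same in the mean share of their change in bond order that the two forming bonds have made and the synchronicity, all at the transition state. The difference lies in the pairing: path 1 ties the methyl-bearing C5 to C7 and the tert-butyl carbon C2 to the methylene end C6, and path 2 reverses both ties.

Within each path, how do the two forming bonds stand against each other? C7-C5 and C6-C2 are about equally far along at the transition state of path 1, and at the transition state of path 2, C6-C5 and C7-C2 are about equally far along.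

Where along the path does the saddle point lie? The transition state is early in both paths.

What of the two rings once they have closed? In the calculation, the reaction energy in electronic energy between the separate, relaxed molecules of the two sides at ωB97M-V/def2-TZVP//B3LYP-D3(BJ)/def2-SVP in the gas phase on path 1, -73.7 kcal/mol, and that on path 2, -73.6 kcal/mol, are about the same.

One last look goes to a second pair of barriers: the barrier in electronic energy above the separated molecules at B3LYP-D3(BJ)/def2-SVP in the gas phase on path 1, 9.1 kcal/mol, and that on path 2, 8.7 kcal/mol, are about the same.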